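Note to self, groups at the reacting atoms. On the imine, `[CH:6](=[N:5]\c1ccccc1)/c1cccnc1`, N5 carries a phenyl ring and no hydrogen, and C6 carries a pyridine ring and one hydrogen, with the double bond C6-N5 between them. The pyridine ring is joined to C6 through a ring carbon that has one ring carbon between it and the ring nitrogen, so that nitrogen stands meta to the attachment point. The phenyl ring on N5 bears no further substituent. The imine's two rings have six atoms each: six carbons in the one, five carbons and a nitrogen in the other. On the alcohol side, methanol, `[CH3:7][OH:3]`, has nothing on C7 but O3 and hydrogens: H7 and two unlabelled ones. O3 carries H3.

Written out, the step is `[CH3:7][OH:3].c1ccc(/[N:5]=[CH:6]/c2cccnc2)cc1>>[CH2:7]=[O:3].c1ccc([NH:5][CH2:6]c2cccnc2)cc1`.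

The step drawn here, read from left to right, is an uncatalysed transfer of two hydrogens from an alcohol to an imine.

Now the bookkeeping, atom by atom. H7 starts on C7 and ends on C6: H7-C7 breaks and H7-C6 forms. H3 starts on O3 and ends on N5: O3-H3 breaks and H3-N5 forms. That makes two bonds that form and two that break. Carbon hands its hydrogen to carbon, and oxygen hands its hydrogen to nitrogen. The other two changes lie between the heavy atoms: C7-O3 rises to a double bond, and C6-N5 drops to a single bond.

What comes out is formaldehyde, `[CH2:7]=[O:3]`, where C7 keeps its two unnamed hydrogens and O3 has none left. The other product is the amine `c1ccc([NH:5][CH2:6]c2cccnc2)cc1`. There N5 carries the phenyl ring and the former H3, and C6 carries the pyridine ring, the former H7 and the hydrogen it had from the start. Every heavy atom keeps the same neighbours from one side of the equation to the other, and both rings stay as drawn. Two molecules go in and two come out.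

A bond's progress is the share made of its change in Wiberg bond order from end to end of the path; the energies, electronic, in the gas phase, at B3LYP-D3(BJ)/def2-SVP, count from the complex of the two partners. This step's barrier is 34.5 kcal/mol and its reaction energy +5.1 kcal/mol. The saddle point in numbers: H7-C6 1.51 Å (bond order 0.35), H3-N5 1.10 Å (bond order 0.66), H7-C7 1.29 Å (bond order 0.56) and O3-H3 1.45 Å (bond order 0.23). There the four forming and breaking bonds have come 57% of their way on the mean; in its class, 38 steps computed alike, the median is 52% and eight of ten lie between 49% and 56%: this step lies at the upper edge of that span, within a point of its end. Up to a reaction energy of +2.2 kcal/mol, their median, these steps make up the less uphill half, with saddle points at a median of 50%; the other half at 53%: in this class the bonds have come less far at the saddle points of the less uphill steps; this step is of the more uphill half. Beside two other classes computed alike, from the most downhill on, each with its median reaction energy and the median of how far the bonds have come at its saddle points: a 1,3-dipolar cycloaddition of a nitrile imine to an alkyne, 151 steps: -107.7 kcal/mol, 15%; a transfer of two hydrogens from formic acid to a carbonyl group, drawn as one step, 124 steps: -17.4 kcal/mol, 42%; this step's class, 38 steps: +2.2 kcal/mol, 52%. In this step's class the bonds have come within 4 points of the class's median in eight of ten or more of the steps: so much to allow for on a next step of the class; less far the less uphill that next step is.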